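The bonds to break and the bonds to rewrite carry their atom labels in this reaction: `Cl[C:7]1=[C:5](Cl)[CH2:4][C:9](=[O:6])[CH2:2]1>>[O+:6]#[C-:9].Cl[C:7](=[CH2:2])[C:5](Cl)=[CH2:4]`. The step drawn here, read from left to right, is a cheletropic loss of carbon monoxide from a cyclic ketone to a diene. C2-C9 and C4-C9 are the two bonds that break. Each is a single bond from the ketone carbon C9 to a ring methylene. The reactant `[O:6]=[C:9]1[CH2:2][C:7](Cl)=[C:5](Cl)[CH2:4]1` is a five-membered ring ketone. Walking round its ring from the carbonyl carbon gives C9, C2, C7, C5, C4 and back to C9. C9 bears only its oxygen, O6, and its two ring bonds. C2 and C4 are methylene carbons, each with two hydrogens and no other group. C7 and C5 share the ring's double bond, and each bears one chlorine. Each methylene therefore stands between the carbonyl carbon and a chlorine-bearing alkene carbon, and the ring reads the same in either direction from C9.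

One molecule goes in and two come out. C9 leaves with O6 as carbon monoxide, `[C-:9]#[O+:6]`. C9-O6 rises to the triple bond drawn for that small molecule. The remaining four carbons open out into a chain, the diene `[CH2:2]=[C:7](Cl)[C:5](=[CH2:4])Cl`, running C2, C7, C5, C4. No bond forms between atoms that were apart in the reactant, so the rest of the work is a change of bond order along that chain. C2-C7 rises to a double bond. C5-C4 rises to a double bond. C7-C5 drops to a single bond, and it is now the link between the two alkene units of the diene. The hydrogens stay on C2 and C4, and the chlorines stay on C7 and C5. The diene has methylene ends at C2 and C4 and one chlorine on each inner carbon. Atom for atom the books balance: the five ring carbons, the oxygen, the two chlorines and the four hydrogens all appear on the right.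

A bond's progress is the share made of its change in Wiberg bond order from end to end of the path; the energies, electronic, in the gas phase, at B3LYP-D3(BJ)/def2-SVP, count from the minimum at the reactant end of the path. 55.7 kcal/mol up to the saddle point, +29.8 kcal/mol from end to end of the path. At the saddle point C2-C9 measures 2.13 Å (bond order 0.41) and C4-C9 measures 2.13 Å (bond order 0.40). There the two breaking bonds have come 58% of their way on the mean; in its class, 333 steps computed alike, the median is 58% and eight of ten lie between 56% and 60%: this step lies inside that span. Of these steps the half with a reaction energy of +28.4 kcal/mol or under has its saddle points at a median of 57%, the other half at 58%: within a point of each other: in this class the two halves do not part; this step is of the more uphill half. Its class beside two others computed alike, in the order of their median reaction energies; each gives that median and the median of how far the bonds have come at the saddle points: an allylboration of an aldehyde, 67 steps: -36.4 kcal/mol, 38%; a retro-Diels-Alder loss of an alkene from a bicyclooctadiene to an arene, 43 steps: -10.3 kcal/mol, 50%; this step's class, 333 steps: +28.4 kcal/mol, 58%. Within 2 points of the median of this step's class: there lie eight of ten or more of its steps, and so much a next step of the class has to allow for.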